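Look with me at the two reactants as drawn, `C[SiH:1](C)[O:3]/[C:7](C(F)(F)F)=[CH:5]\[C:6](C(F)F)=[O:2]` and `C[SiH:1](C)[O:3]/[C:7](C(F)(F)F)=[CH:5]\[C:6](C1CC1)=[O:2]`. In both you find Si1 on O3, O3 on C7, and a trifluoromethyl group on C7 as well. C5 links C7 to C6, and C6 carries O2. What moves? The silicon travels from one oxygen to the other: O2-Si1 forms and O3-Si1 breaks. Across the chain, C7-O3 rises to a double bond, O2-C6 drops to a single bond, C6-C5 rises to a double bond and C5-C7 drops to a single bond.

And where is the one change? It sits on C6, which holds a difluoromethyl group in one member and a cyclopropyl group in the other. That group stands next to O2, the oxygen that takes up the silicon.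

What would you expect from the structures alone? The forecaster reasoned that the step would hang on how well O2 can donate into silicon. It reasoned that a cyclopropyl ring on C6 would push density onto O2 and make that oxygen a better nucleophile. The forecaster expected the two fluorines of the difluoromethyl group to pull density away from O2. The forecaster concluded that the cyclopropyl member would have the lower barrier, and it guessed a figure for the gap.

Unless something else is named, an energy here is an electronic energy at ωB97M-V/def2-TZVP on geometries from B3LYP-D3(BJ)/def2-SVP in the gas phase, and a barrier is counted from the reactant at its lowest located minimum. The blind forecast that the cyclopropyl member would have the lower barrier holds: the barrier in electronic energy above the reactant at its lowest located minimum at ωB97M-V/def2-TZVP//B3LYP-D3(BJ)/def2-SVP in the gas phase for the difluoromethyl member, 11.7 kcal/mol, is higher than that for the cyclopropyl member, 8.9 kcal/mol. In the calculation, the barrier in electronic energy above the reactant at its lowest located minimum at ωB97M-V/def2-TZVP//B3LYP-D3(BJ)/def2-SVP in the gas phase of the cyclopropyl member lies 2.8 kcal/mol below that of the difluoromethyl member. The blind forecast of 2.0 kcal/mol for the gap by which the cyclopropyl member would lie below the other, both barriers taken in electronic energy above the reactant at its lowest located minimum at ωB97M-V/def2-TZVP//B3LYP-D3(BJ)/def2-SVP in the gas phase, came out 0.8 kcal/mol too small, which counts as a hit.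

Now turn to the transition states. How long are the two partial bonds to silicon? Take O2-Si1, the forming bond beside the varied group, and then O3-Si1, the breaking one. O2-Si1 at the transition state of the difluoromethyl member, 1.98 Å, and O3-Si1, 1.95 Å, are about the same. And what of the cyclopropyl member? Bond orders are Wiberg bond orders in the IAO basis, at B3LYP-D3(BJ)/def2-SVP. The two members are about the same in the O2-Si1 distance, the O3-Si1 distance, the mean share of their change in bond order that the two forming and breaking bonds have made and the synchronicity, all at the transition state. Where on the path does the saddle point stand? The transition state is central in both members.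

Where does each step end? The reaction energy in electronic energy between the separate, relaxed molecules of the two sides at ωB97M-V/def2-TZVP//B3LYP-D3(BJ)/def2-SVP in the gas phase for the cyclopropyl member, 1.6 kcal/mol, is higher than that for the difluoromethyl member, 0.0 kcal/mol. One last look, at the method used for the geometries: the barrier in electronic energy above the reactant at its lowest located minimum at B3LYP-D3(BJ)/def2-SVP in the gas phase for the difluoromethyl member, 11.0 kcal/mol, is higher than that for the cyclopropyl member, 8.7 kcal/mol.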